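Start with what is attached to the reacting atoms. In `C/[CH:9]=[S+:2]/[O-:5]`, C9 carries one hydrogen and a methyl group and is double-bonded to S2, with the methyl group drawn trans to O5 across that double bond. S2 carries a formal positive charge and has O5 as its other neighbour. O5 carries a formal negative charge and has no further substituent. The partner, `CC(=O)[C:6]#[CH:7]`, is a small methyl ketone with a carbon-carbon triple bond next to its carbonyl group. C6 carries the acetyl group, and C7, at the other end of the triple bond, carries a hydrogen.

The two molecules join end to end. C9-C6 forms, linking the methyl-bearing carbon of the first molecule to the acetyl-bearing carbon of the second, and O5-C7 forms, linking the oxygen to the hydrogen-bearing carbon. In the same step, C9-S2 drops to a single bond and the triple bond C6-C7 drops to a double bond.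

The product, `CC(=O)[C:6]1=[CH:7][O:5][S:2][C@H:9]1C`, is a neutral five-membered ring. Going round it, the atoms run S2, O5, C7, C6, C9 and back to S2, so the sulfur and the oxygen remain neighbours and the formal charges are gone. The acetyl group stays on C6, now a ring carbon of the double bond, with its carbonyl group outside the ring. C7 keeps its hydrogen and is now bonded to O5. C9 keeps its methyl group and hydrogen and is a stereocentre in the product, drawn with a defined configuration. S2 carries no group outside the ring.

As drawn, this reaction is a 1,3-dipolar cycloaddition of a sulfine (a thiocarbonyl oxide) to an alkyne; a card of that class is counted over 49 such reactions that we have computed ourselves, each with a path that joins its two ends; all of them are computed here along the path that bonds the substituted carbon of the alkyne to the carbon end of the dipole, and vary in the group trans to the oxygen on the thiocarbonyl S-oxide's hydrogen-bearing carbon and in the group on the triple bond. Energies are electronic energies at ωB97M-V/def2-TZVP//B3LYP-D3(BJ)/def2-SVP in the gas phase; a barrier counts from the separated molecules. From 14.8 kcal/mol to 23.4 kcal/mol run the middle eight tenths of the card's barriers; the median of all is 16.8 kcal/mol. With each member left out in turn, the median of the others misses its barrier by 2.6 kcal/mol on the mean and comes within two kcal/mol for 53% of them. Left out in its turn, this reaction is given 16.9 kcal/mol. Its calculated barrier is 15.7 kcal/mol. That lies inside the span of the card's middle eight tenths. At 1.2 kcal/mol too high, the estimate's miss is smaller than the card's mean error of 2.6 kcal/mol. At the saddle point, for C9-C6 eight of ten of the card's reactions have 2.29 Å to 2.43 Å, the card estimates 2.35 Å, and the calculation gives 2.43 Å; for O5-C7 eight of ten of the card's reactions have 1.92 Å to 2.09 Å, the card estimates 2.02 Å, and the calculation gives 1.89 Å. Judged by how far the bond changes have come, the transition state is early.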